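Look at what sits on the two reacting atoms in `C[N:2](C)Cc1ccc(Br)cc1.N#C[CH2:8][Br:4]>>C[N+:2](C)(Cc1ccc(Br)cc1)[CH2:8]C#N.[Br-:4]`. N2 carries two methyl groups and a benzyl group whose ring holds a second bromine, and that ring bromine stays put throughout. C8 is a methylene carbon that carries a cyano group and Br4. Two bonds change: N2-C8 forms and C8-Br4 breaks. Both partners are drawn neutral. On the right, N2 has four carbons on it and a formal plus charge, and Br4 stands alone as bromide.

As drawn, from left to right, this step is a Menshutkin reaction (an amine with an alkyl halide).

I tend to want one number for a barrier, yet a single saddle point can carry several, all of them correct. So what do I ask of this one? How high is the climb? Where does the count start? How far does the number move when the method changes, and when the surrounding medium changes? Where does the step end up?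

To begin, the terms of the count: unless something else is named, an energy here is an electronic energy at ωB97M-V/def2-TZVP on geometries from B3LYP-D3(BJ)/ma-def2-SVP (with p functions on hydrogen) in a conductor-like polarizable continuum model of acetonitrile, and a barrier is counted from the separated molecules; the geometries were optimised in that medium too. For this pair the calculation finds a barrier of 11.4 kcal/mol in electronic energy above the separated molecules at ωB97M-V/def2-TZVP//B3LYP-D3(BJ)/ma-def2-SVP (with p functions on hydrogen) in a conductor-like polarizable continuum model of acetonitrile.

That count starts with the two molecules apart. They can also start out resting against each other. Start from that pair and the same saddle point carries a barrier of 14.6 kcal/mol in electronic energy above the complex of the two partners at ωB97M-V/def2-TZVP//B3LYP-D3(BJ)/ma-def2-SVP (with p functions on hydrogen) in a conductor-like polarizable continuum model of acetonitrile.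

How far apart do the two zeros lie with the method that built the geometries? Counted from the complex of the two partners the barrier in electronic energy at B3LYP-D3(BJ)/ma-def2-SVP (with p functions on hydrogen) in a conductor-like polarizable continuum model of acetonitrile is 5.4 kcal/mol higher than counted from the separated molecules. One caution: in a basis of this size each partner borrows the other's basis functions once the two are close, which lowers the complex and the transition state by a few kcal/mol against the separated molecules (basis-set superposition).

Now keep the geometries and change only the method used to price them. What does each method say? The barrier in electronic energy above the separated molecules in a conductor-like polarizable continuum model of acetonitrile, always with the saddle point and the minima on both sides as optimised at B3LYP-D3(BJ)/ma-def2-SVP (with p functions on hydrogen), comes to 2.5 kcal/mol at B3LYP-D3(BJ)/ma-def2-SVP (with p functions on hydrogen), 10.0 kcal/mol at M06-2X/def2-TZVP, 7.3 kcal/mol at PBE0-D3(BJ)/def2-TZVP and 11.4 kcal/mol at ωB97M-V/def2-TZVP.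

The surroundings come last. Two neutral molecules go in and two ions come out, so how much does the count shift with the medium around them? Three media were compared. Going from the gas phase to a conductor-like polarizable continuum model of dichloromethane at B3LYP-D3(BJ)/ma-def2-SVP (with p functions on hydrogen), both on the geometries optimised in a conductor-like polarizable continuum model of acetonitrile, in electronic energy, lowers the barrier, counted from the separated molecules, by 5.9 kcal/mol. Next, going from the gas phase to a conductor-like polarizable continuum model of acetonitrile at B3LYP-D3(BJ)/ma-def2-SVP (with p functions on hydrogen), both on the geometries optimised in a conductor-like polarizable continuum model of acetonitrile, in electronic energy, lowers the barrier, counted from the separated molecules, by 6.8 kcal/mol. And going from the gas phase to a conductor-like polarizable continuum model of water at B3LYP-D3(BJ)/ma-def2-SVP (with p functions on hydrogen), both on the geometries optimised in a conductor-like polarizable continuum model of acetonitrile, in electronic energy, lowers the barrier, counted from the separated molecules, by 6.9 kcal/mol.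

Where does the step lead? The step has a reaction energy in electronic energy between the minima at the two ends of the path at ωB97M-V/def2-TZVP//B3LYP-D3(BJ)/ma-def2-SVP (with p functions on hydrogen) in a conductor-like polarizable continuum model of acetonitrile that comes to -23.6 kcal/mol. It also has a reaction energy in electronic energy between the minima at the two ends of the path at B3LYP-D3(BJ)/ma-def2-SVP (with p functions on hydrogen) in a conductor-like polarizable continuum model of acetonitrile that comes to -24.8 kcal/mol.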